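`C[C@:3]1([N+](=O)[O-])[CH:6]=[CH:2][O:1]1`

The bonds to be made and broken are those among O1, C2, C6 and C3 in `C[C@:3]1([N+](=O)[O-])[CH:6]=[CH:2][O:1]1>>C/[C:3]([N+](=O)[O-])=[CH:6]/[CH:2]=[O:1]`. As drawn, from left to right, this step is a four-electron ring opening of a 2H-oxete. The reactant is a ring of four atoms, O1, C2, C6 and C3, with a drawn double bond between C2 and C6. C3 is a stereocentre: it carries a methyl group and a nitro group, and C2 and C6 each bear one hydrogen. O1-C3 breaks, which leaves an open chain. O1-C2 rises to a double bond, and C2 becomes an aldehyde carbon. C6-C3 rises to a double bond. C2-C6 drops to a single bond, and it links the aldehyde group to the alkene. As drawn, the methyl group and C2 stand on opposite sides of the C6-C3 double bond in the product, where C3 is a stereocentre no longer. The geometries are those optimised in the gas phase, and a solvent model enters by single-point energies on them; barriers are heights above the reactant at its lowest located minimum; one level serves throughout, B3LYP-D3(BJ)/def2-SVP, and the energies are electronic. From a conductor-like polarizable continuum model of acetonitrile to the SMD (solvation model based on density) continuum model of acetonitrile this step's barrier goes from 24.7 kcal/mol to 24.6 kcal/mol, and the shift is -0.1 kcal/mol. Taking the 318 counted steps of the class together, the shift of the barrier has +0.3 kcal/mol as its median and +0.1 kcal/mol to +0.5 kcal/mol as the span of eight in ten; this step belongs to those counted and lies below that span. Should a further step of the class come up, the class's rule gives that step's barrier in the SMD model of acetonitrile as the one in the conductor-like model of acetonitrile plus 0.3 kcal/mol, plus or minus 0.2 kcal/mol, the span's greatest distance from the median; the margin takes up the spread of the shift: how near a continuum model comes to a real solvent is another matter; more than half of the median shift is margin here (0.2 kcal/mol of 0.3 kcal/mol): the direction carries to a further step, the size much less so. Worked through for this step, 24.7 kcal/mol plus 0.3 kcal/mol equals 25.0 kcal/mol; the calculation in the SMD model of acetonitrile gives 24.6 kcal/mol, so that 0.4 kcal/mol lies between the two, outside the margin; had nothing been added, only 0.1 kcal/mol would lie between the two: this step is served better without the rule.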